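`C=[CH:5]/[C:7](C)=[N:1]\[C:4](N)=O`

A: Four reacting atoms make up the ring at the transition state: C4, C5, C7 and N1. The reaction as drawn is `C=[CH:5]/[C:7](C)=[N:1]\[C:4](N)=O>>C[C:7]#[N:1].C=[CH:5][C:4](N)=O`.

B: Walk me round that ring. Which of its atoms are bonded in the reactant?

A: The chain runs C5, C7, N1, C4. C5 is the inner carbon of the vinyl group on C7, which also bears a methyl group. C7 is double-bonded to N1, and N1 carries C4, the carbonyl carbon of the amide group. C4 and C5 are the one pair of ring atoms with no bond between them in the reactant.

B: And which bonds must change to reach the products?

A: One bond forms, two break. C4-C5 is the new bond, closing the ring's fourth side. C7-C5 breaks, and so does C4-N1. C7-N1 rises to a triple bond, as drawn in `CC#N`.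

B: So C5 changes partner from C7 to C4, and N1 keeps C7 alone. The methyl group stays on C7, while the oxygen and the amino group stay on C4, and the methylene end stays on C5. The second product, `C=CC(N)=O`, carries all of those pieces of the chain apart from the methyl group. What conventions do we use for the path?

A: Throughout, energies are given in electronic energy at B3LYP-D3(BJ)/def2-SVP in the gas phase, unless something else is named, and a barrier is counted from the minimum at the reactant end of the path. Bond orders are Wiberg bond orders in the IAO basis.

B: Then look at C4 and C5, the unbonded pair. How far apart do they stand on the way up, and where are C7-C5 and C4-N1?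

A: Along the computed path, at 26% of the stretch of the path in which the bonds change the electronic energy at B3LYP-D3(BJ)/def2-SVP in the gas phase is 57.2 kcal/mol above the minimum at the reactant end of the path, with C4-C5 at 2.00 Å (bond order 0.17), C7-C5 at 1.61 Å (0.90), C4-N1 at 1.54 Å (0.87).

B: Where does the transition state lie?

A: The transition state comes at 55% of the stretch of the path in which the bonds change.

B: And where do C4-C5, C7-C5 and C4-N1 stand at that point?

A: At 55% of the stretch of the path in which the bonds change the electronic energy at B3LYP-D3(BJ)/def2-SVP in the gas phase is 95.7 kcal/mol above the minimum at the reactant end of the path, with C4-C5 at 1.70 Å (bond order 0.66), C7-C5 at 1.83 Å (0.48), C4-N1 at 1.73 Å (0.55).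

B: How far has the change in bond order gone by then?

A: The three forming and breaking bonds have made 56% of their change in bond order at the transition state, on average: by that measure (under 40% early, over 60% late) it is central; where it lies on the way, in per cent of the stretch, is another measure.

B: How high is the climb?

A: In the calculation the climb comes out as a barrier of 95.7 kcal/mol in electronic energy above the minimum at the reactant end of the path at B3LYP-D3(BJ)/def2-SVP in the gas phase. Beside it stands a barrier of 95.9 kcal/mol in electronic energy above the minimum at the reactant end of the path at ωB97M-V/def2-TZVP//B3LYP-D3(BJ)/def2-SVP in the gas phase.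

B: Now the far side of the saddle point. Where do C7 and C5 stand, and C4 and N1, with C4-C5 as the new bond?

A: At 96% of the stretch of the path in which the bonds change the electronic energy at B3LYP-D3(BJ)/def2-SVP in the gas phase is 52.5 kcal/mol above the minimum at the reactant end of the path, with C4-C5 at 1.51 Å (bond order 0.96), C7-C5 at 2.27 Å (0.07), C4-N1 at 2.14 Å (0.09). The point at 96% of that stretch is not the path's end: its energy stands 46.6 kcal/mol above the minimum at the product end of the path. The step as a whole has a 5.9 kcal/mol reaction energy in electronic energy between the minima at the two ends of the path at B3LYP-D3(BJ)/def2-SVP in the gas phase.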